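Study note, the step as drawn: `CN1[CH2:6][CH:9]=[C:4](c2ccco2)[CH2:8]1>>Cn1[cH:6][cH:9][c:4](-c2ccco2)[cH:8]1.[H][H]`.

On seeing these structures the forecaster thought of both hydrogens leaving the ring in one concerted motion and meeting as they left. As drawn, from left to right, this step is a loss of dihydrogen from a five-membered ring (a 1,4-elimination across the ring).

First, what the drawing gives. The ring has five atoms: the nitrogen, C6, C9, C4 and C8. The nitrogen carries a methyl group and C4 carries a furyl group. C9 and C4 share the double bond of the ring. C6 carries H6 and C8 carries H8, and both of these carbons are bonded to the nitrogen. Going from left to right, H6-C6 breaks, C8-H8 breaks and H6-H8 forms. C6-C9 rises to a double bond, C4-C8 rises to a double bond and C9-C4 drops to a single bond. The methyl group and the furyl group stay where they are drawn.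

The forecaster reasoned that the new ring would supply the driving force. It thought the nitrogen lone pair and the furyl group would help to spread the developing pi system. It concluded that the product would be strongly stabilised relative to the reactant. The forecaster judged that the cost would come from H6-C6 and C8-H8 being largely broken while H6-H8 was only partly formed. It also reasoned that the two hydrogens would have to be brought across the ring to bonding distance. The nitrogen and the conjugating furyl group should ease the barrier somewhat. The forecaster concluded with a figure for the barrier. For the saddle point the forecaster pictured H6-C6 and C8-H8 as clearly stretched. It expected H6-H8 to be already close to a bonding distance. It reasoned that bond formation would be advanced there while bond breaking would be partway done. The forecaster inferred from the stabilised product that the transition state would be balanced and central.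

Now for the calculation. Unless something else is named, an energy here is an electronic energy at ωB97M-V/def2-TZVP on geometries from B3LYP-D3(BJ)/def2-SVP in the gas phase, and a barrier is counted from the minimum at the reactant end of the path.

How high is the climb? The calculation puts it at a 47.8 kcal/mol barrier in electronic energy above the minimum at the reactant end of the path at ωB97M-V/def2-TZVP//B3LYP-D3(BJ)/def2-SVP in the gas phase. The blind forecast of 48.0 kcal/mol for the barrier in electronic energy above the minimum at the reactant end of the path at ωB97M-V/def2-TZVP//B3LYP-D3(BJ)/def2-SVP in the gas phase lies 0.2 kcal/mol over the calculated value and counts as a hit. Beside that stands a 4.3 kcal/mol reaction energy in electronic energy between the minima at the two ends of the path at ωB97M-V/def2-TZVP//B3LYP-D3(BJ)/def2-SVP in the gas phase. In electronic energy at this level the step is uphill, so the guess that the product would be strongly stabilised relative to the reactant does not hold.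

What does the path look like? The path has a single stage. The saddle point on that path has a single imaginary frequency of 1645i cm-1. Of the stretching of the three forming and breaking bonds in the imaginary mode, H6-H8 makes up 58%.

Now the geometry, bond by bond, beginning with the two bonds that have to break. At the reactant end the optimised structure has an H6-C6 distance of 1.12 Å at the reactant end of the path and a C8-H8 distance of 1.12 Å. Moving on to the transition state, the calculation has an H6-C6 distance of 1.52 Å at the transition state. The forecast of 1.55 Å for H6-C6 is 0.03 Å longer than the calculated value and counts as a hit. The other breaking bond, on the far side of the nitrogen, shows a C8-H8 distance of 1.48 Å. Then comes the bond between the two hydrogens, with an H6-H8 distance of 1.12 Å. The forecast of 0.98 Å for H6-H8 is 0.14 Å shorter than the calculated value. For comparison, dihydrogen has an H6-H8 distance of 0.76 Å at the product end of the path.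

Before going on to charges and bond orders, a definition for later reading: by bond order is meant the Wiberg bond order in the IAO basis, by charge the IAO charge, at B3LYP-D3(BJ)/def2-SVP.

What happens to the charge on the two departing hydrogens? The first of them shows a charge of 0.09 e on H6 at the reactant end of the path and a charge of -0.03 e on H6 at the transition state. The second shows a charge of 0.10 e on H8 at the reactant end of the path and a charge of -0.01 e on H8 at the transition state.

How far has each bond come at the saddle point? The forming bond has a bond order of 0.40 for H6-H8. H6-H8 stands at 39% of its change in bond order. For the two breaking bonds, the bond order of H6-C6 at the transition state, 0.47, and that of C8-H8, 0.49, are about the same. H6-C6 stands at 49% of its change in bond order at the transition state. C8-H8 stands at 47% of its change in bond order. By this measure H6-H8 trails both breaking bonds, contrary to the guess that bond formation would be advanced while bond breaking was partway done. At the transition state, H6-C6 and C8-H8 are about equally far along. Along the path H6-C6 and C8-H8 change together.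

Inside the ring, the two bonds that end up double have a bond order of 1.22 for C6-C9 at the transition state and a bond order of 1.17 for C4-C8. The bond that ends up single has a bond order of 1.56 for C9-C4.

Back to the three bonds at the hydrogens for the overall count. On average the three forming and breaking bonds stand at 45% of their change in bond order. For their timing, the calculation has a synchronicity of 0.94 at the transition state.

On the position of the transition state along the path, the blind forecast that the transition state would be central holds: this is a central transition state.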